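In `c1ccc([C:1]#[N+:6][CH2-:8])cc1.COC(=O)[C:2]#[N:3]>>COC(=O)[C:2]1=[N:3][CH2:8][N:6]=[C:1]1c1ccccc1`, two bonds have to be made, C1-C2 and C8-N3, and none has to break outright. As drawn, from left to right, this step is a 1,3-dipolar cycloaddition of a nitrile ylide to a nitrile. Partner A is `[CH2-:8][N+:6]#[C:1]c1ccccc1`, which bears C1, N6 and C8, and partner B is `COC(=O)[C:2]#[N:3]`, which bears C2 and N3. C1 bears the phenyl ring and C2 the methyl ester group, while C8 is the methylene end of partner A and N3 the nitrogen of the cyano group in partner B. As drawn, N6 carries a formal positive charge and C8 a formal negative one. C2-N3 is drawn as a triple bond in partner B and as a double bond in the product, and C1-N6 of partner A likewise goes from a triple to a double bond. The product is a five-membered ring that keeps the phenyl ring and the ester group as substituents.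

By bond order is meant the Wiberg bond order in the IAO basis, by charge the IAO charge, at B3LYP-D3(BJ)/def2-SVP. Do the two new bonds arise in the same step, through one transition state, and how far has each come when the path crosses it? The path runs in one stage, through a saddle point with a single imaginary frequency of 282i cm-1. The optimised structure of that saddle point has 2.25 Å for C1-C2 and 2.37 Å for C8-N3 at the transition state. The same two bonds end with C1-C2 at 1.50 Å at the product end of the path and C8-N3 at 1.45 Å. Turning to bond orders at the saddle point, the bond order of C1-C2 at the transition state, 0.25, and that of C8-N3, 0.23, are about the same. In terms of progress, C1-C2 has covered 23% of the way to its product bond order at the transition state, and C8-N3 has covered 21% of the way to its product bond order. Which of the two has come further? At the transition state, C1-C2 and C8-N3 are about equally far along, and the calculation assigns a synchronicity of 0.95 at the transition state. What of the bonds that are already in place? They stand at a C2-N3 bond order of 2.59 at the transition state and a C8-N6 bond order of 1.52. Where does this point lie between reactant and product? This is an early transition state, and on average the two forming bonds stand at 22% of their change in bond order at the transition state.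

Which partner gives electrons, and which receives them? Partner A has given up 0.23 e of charge at the transition state, and partner B has taken up 0.23 e of charge at the transition state. C8 carries -0.26 e on C8 at the reactant end of the path and then -0.15 e on C8 at the transition state. N3 carries -0.20 e on N3 at the reactant end of the path and then -0.27 e on N3 at the transition state. The frontier orbitals of the pair offer two possible pairings, and the gap from the HOMO of partner A to the LUMO of partner B at B3LYP-D3(BJ)/def2-SVP, 3.3 eV, is smaller than the gap from the HOMO of partner B to the LUMO of partner A at B3LYP-D3(BJ)/def2-SVP, 7.3 eV.

Energies enter at this point. Unless something else is named, an energy here is an electronic energy at ωB97M-V/def2-TZVP on geometries from B3LYP-D3(BJ)/def2-SVP in the gas phase, and a barrier is counted from the separated molecules. What does it cost to bend each partner into shape? The electronic distortion energy of partner A at B3LYP-D3(BJ)/def2-SVP in the gas phase, 12.1 kcal/mol, is larger than that of partner B, 5.3 kcal/mol. Against these costs stands an electronic interaction energy of -20.6 kcal/mol between the two distorted partners at the transition state at B3LYP-D3(BJ)/def2-SVP in the gas phase. How high is the barrier? The calculation gives a barrier in electronic energy above the separated molecules at ωB97M-V/def2-TZVP//B3LYP-D3(BJ)/def2-SVP in the gas phase that comes to 0.2 kcal/mol. The second reference point yields a barrier in electronic energy above the complex of the two partners at ωB97M-V/def2-TZVP//B3LYP-D3(BJ)/def2-SVP in the gas phase that comes to 7.0 kcal/mol. Where does the step end? In the calculation it closes with a reaction energy in electronic energy between the separate, relaxed molecules of the two sides at ωB97M-V/def2-TZVP//B3LYP-D3(BJ)/def2-SVP in the gas phase that comes to -69.3 kcal/mol.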